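How do the two orientations of the cycloaddition between the azide `[N-]=[N+]=Nc1ccccc1Cl` and the alkyne `C#Cc1ccoc1` compare at their transition states?

The answer starts from the labelled structures, `Clc1ccccc1[N:2]=[N+:3]=[N-:5]` and `c1cc([C:9]#[CH:4])co1`. In the azide, N2 carries a benzene ring with a chlorine on the ring carbon next to the point of attachment, N3 is the central nitrogen, and N5 is the terminal nitrogen, with no group on it. In the alkyne, C9 carries a furan ring, and C4 is the terminal carbon, with one hydrogen. The azide therefore offers one nitrogen end with a group and one without, and the alkyne offers one carbon end with a group and one without. Two pairings are open.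

The substituted carbon at terminal nitrogen path is drawn as `Clc1ccccc1[N:2]=[N+:3]=[N-:5].c1cc([C:9]#[CH:4])co1>>Clc1ccccc1-[n:2]1[n:3][n:5][c:9](-c2ccoc2)[cH:4]1`: N2-C4 forms and N5-C9 forms. The substituted carbon at substituted nitrogen path is drawn as `Clc1ccccc1[N:2]=[N+:3]=[N-:5].c1cc([C:9]#[CH:4])co1>>Clc1ccccc1-[n:2]1[n:3][n:5][cH:4][c:9]1-c1ccoc1`: N2-C9 forms and N5-C4 forms. The products, `Clc1ccccc1-[n:2]1[cH:4][c:9](-c2ccoc2)[n:5][n:3]1` and `Clc1ccccc1-[n:2]1[n:3][n:5][cH:4][c:9]1-c1ccoc1`, are isomers, each with a ring of five atoms holding three nitrogens and two carbons. In `Clc1ccccc1-[n:2]1[cH:4][c:9](-c2ccoc2)[n:5][n:3]1`, C4 stands between N2 and C9, which keeps the benzene and furan rings one ring atom apart. In `Clc1ccccc1-[n:2]1[n:3][n:5][cH:4][c:9]1-c1ccoc1`, N2 and C9 are bonded directly, and the two rings stand on neighbouring atoms.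

For what comes next, the charges are IAO charges and the bond orders are of Wiberg's kind, in the IAO basis, at B3LYP-D3(BJ)/def2-SVP. Three questions are open. How is the charge spread over the reacting atoms at each transition state? How high is each barrier? Do the two new bonds of a path come along evenly?

Take the atoms that make N2-C4 and N5-C9: the calculation shows N2 with a charge of -0.17 e at the transition state of the substituted carbon at terminal nitrogen path, C4 with a charge of -0.19 e and C9 with a charge of -0.04 e. For N2-C9 and N5-C4, the corresponding atoms show N2 with a charge of -0.19 e at the transition state of the substituted carbon at substituted nitrogen path, C9 with a charge of -0.01 e and C4 with a charge of -0.20 e.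

Now the energies. The level is ωB97M-V/def2-TZVP//B3LYP-D3(BJ)/def2-SVP in the gas phase, the energies are given in electronic energy and a barrier is counted from the separated molecules, unless something else is named. The two sides of each reaction come first, as the products are isomers: the reaction energy in electronic energy between the separate, relaxed molecules of the two sides at ωB97M-V/def2-TZVP//B3LYP-D3(BJ)/def2-SVP in the gas phase on the substituted carbon at terminal nitrogen path, -73.5 kcal/mol, and that on the substituted carbon at substituted nitrogen path, -73.5 kcal/mol, are about the same. How high are the barriers? The barrier in electronic energy above the separated molecules at ωB97M-V/def2-TZVP//B3LYP-D3(BJ)/def2-SVP in the gas phase on the substituted carbon at terminal nitrogen path, 18.0 kcal/mol, and that on the substituted carbon at substituted nitrogen path, 17.2 kcal/mol, are about the same. Set directly side by side, the barrier in electronic energy above the separated molecules at ωB97M-V/def2-TZVP//B3LYP-D3(BJ)/def2-SVP in the gas phase of the substituted carbon at substituted nitrogen path and that of the substituted carbon at terminal nitrogen path lie 0.8 kcal/mol apart, which counts as about the same. Can one of the two be named from these barriers? The substituted carbon at substituted nitrogen path and the substituted carbon at terminal nitrogen path lie too close to name a winner.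

What remains is how the two saddle points compare. Where do they stand between reactants and products? The transition state is early in both paths. How far have the forming bonds come on average, and what charge does N5 carry? The two paths are about the same in the mean share of their change in bond order that the two forming bonds have made and the charge on N5, all at the transition state. What about the balance between the two new bonds of each path? The synchronicity at the transition state of the substituted carbon at terminal nitrogen path, 0.99, is larger than that at the transition state of the substituted carbon at substituted nitrogen path, 0.78. Looking at the pair of bonds on the substituted carbon at terminal nitrogen path, at the transition state of the substituted carbon at terminal nitrogen path, N5-C9 and N2-C4 are about equally far along.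

And how do the barriers stand at the level of the geometries? The barrier in electronic energy above the separated molecules at B3LYP-D3(BJ)/def2-SVP in the gas phase on the substituted carbon at terminal nitrogen path, 13.0 kcal/mol, is higher than that on the substituted carbon at substituted nitrogen path, 11.5 kcal/mol.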